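`COC(=O)[c:3]1[n:1][n:6][n:2](C2CC2)[n:8]1`

What becomes of the bonds C3-N1 and N2-N6 in `COC(=O)[c:3]1[n:1][n:6][n:2](C2CC2)[n:8]1>>COC(=O)[C:3]#[N+:8][N-:2]C1CC1.[N:1]#[N:6]`, and what does the calculation give for this step?

The step drawn here, read from left to right, is a loss of dinitrogen from a 2-substituted tetrazole to a nitrile imine.

C3-N1 and N2-N6 break, and no two atoms that stand apart in the reactant are joined in the products. The reactant is a neutral five-membered ring of one carbon and four nitrogens, with the atoms in the sequence C3, N1, N6, N2, N8 and with N8 bonded back to C3. C3 carries a methyl ester group through the carbonyl carbon of that group. N2 carries a cyclopropyl ring through one of its three carbons. N1, N6 and N8 carry no substituent. The two breaks cut the ring into two fragments. One fragment, made up of N1 and N6, is dinitrogen, a neutral molecule with a triple bond between these two atoms. The other fragment is an open chain with C3, N8 and N2 in a row. C3-N8 is drawn as a triple bond in this chain, and a single bond joins N8 to N2. N8 bears a formal positive charge and N2 a formal negative charge, and the chain is neutral overall.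

Both levels are run on one set of geometries, from B3LYP-D3(BJ)/def2-SVP; a reaction energy is the difference between the separate, relaxed molecules of the two sides; electronic energies in the gas phase are used throughout. For this step the calculation gives a reaction energy of 21.9 kcal/mol at B3LYP-D3(BJ)/def2-SVP and of 15.0 kcal/mol at B3LYP-D3(BJ)/def2-TZVP, a shift of -6.9 kcal/mol. Among the 274 steps counted for this class, the same change of level shifts the reaction energy by -7.1 kcal/mol in the median, by -7.6 kcal/mol to -6.4 kcal/mol in eight of ten; among those counted, this step lies inside that span. For a further step of this class, the class's rule gives that step's reaction energy at B3LYP-D3(BJ)/def2-TZVP as the one at B3LYP-D3(BJ)/def2-SVP less 7.1 kcal/mol, usually to within 0.7 kcal/mol, that span's farthest reach from its median; the margin is on the shift between the two levels alone, not on how accurate either level is. Applied to this step, the rule turns 21.9 kcal/mol into 14.8 kcal/mol (less 7.1 kcal/mol), against 15.0 kcal/mol at B3LYP-D3(BJ)/def2-TZVP, 0.2 kcal/mol away, inside the margin.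

How often such an estimate holds was counted on some computed cases of the class; for further cases it may hold less often.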